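`[N-:9]=[N+:6]=[O:5].C1CC1[CH:7]=[CH2:8]>>C1CC1[C@@H:7]1[N:9]=[N:6][O:5][CH2:8]1`

`[N-:9]=[N+:6]=[O:5].COC[CH:7]=[CH2:8]>>COC[C@H:7]1[N:9]=[N:6][O:5][CH2:8]1`

As drawn, from left to right, either reaction is a 1,3-dipolar cycloaddition of nitrous oxide to an alkene.

The two structures differ in one group, and it sits on C7, an atom that gains a bond in the reaction: the cyclopropyl member carries a three-carbon ring there, the methoxymethyl member a methylene bearing a methoxy group. The other partner is the same in both: nitrous oxide, a chain of three atoms, N9, N6 and O5, drawn with a negative charge on N9 and a positive charge on N6. The alkene in each member has C7 as its substituted carbon and C8 as a plain methylene end. In both reactions two bonds form: O5-C8 and N9-C7. No bond breaks as drawn; C8-C7 and O5-N6 each drop to a single bond. Each product is a five-membered ring of C7, N9, N6, O5 and C8, with a double bond between N9 and N6.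

One set of geometries, from B3LYP-D3(BJ)/def2-SVP, serves both kinds of energy, and the harmonic frequencies come from there too; which barrier is the lower is said only for gaps over 1.0 kcal/mol; the zero of both barriers is the separated molecules; the level B3LYP-D3(BJ)/def2-SVP and the gas phase apply to every barrier here; a free energy here means 298.15 K and an ideal gas at 1 atm for every molecule; two freely moving molecules have become one body at the saddle point, which trades translation and rotation for vibration, and the free energy counts this trade where the electronic energy does not.

In electronic energy, the cyclopropyl member has a barrier of 24.8 kcal/mol and the methoxymethyl member one of 23.6 kcal/mol; the methoxymethyl member's is the lower by 1.2 kcal/mol.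

The cyclopropyl member's barrier stands at 36.5 kcal/mol and the methoxymethyl member's at 35.8 kcal/mol in free energy; at 0.7 kcal/mol apart the two are too close to call.

The change from electronic energy to free energy moves the cyclopropyl member's barrier by +11.7 kcal/mol and the methoxymethyl member's by +12.2 kcal/mol; the gap, the methoxymethyl member's barrier less the cyclopropyl member's, goes from -1.2 kcal/mol to -0.7 kcal/mol: a move of 0.5 kcal/mol.

Taking the counted pairs of the class together, 214 pairs of 201 reactions, barriers move by 12.1 kcal/mol in the median, gaps by 0.3 kcal/mol, each taken without its sign; in eight of ten pairs the gap moves by 0.7 kcal/mol at most; among the 120 pairs with a called gap in electronic energy the order is the same in free energy for 103, the other way round for none and too close to call for 17; this pair is among those counted.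

Should a further pair of this class come up, the gap in free energy is usually found within 0.7 kcal/mol of the gap in electronic energy; a single barrier is another matter: its median move, 12.1 kcal/mol, is at least twice the gap's, 0.3 kcal/mol; the 0.7 kcal/mol comes from the spread of the gaps' moves and says nothing of the error of the harmonic treatment.

This pair's gap moves by 0.5 kcal/mol, within the allowance of 0.7 kcal/mol; and the order that is called in electronic energy cannot be called in free energy.

How often such an estimate holds was counted on some computed cases of the class; for further cases it may hold less often.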